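`CC(C)C[C:7]([C:6](C)=[O:2])=[C:4](C)[CH3:8]`

The bond to be made is H8-O2 and the bond to be broken is H8-C8, in the reaction drawn as `CC(C)C[C:7]([C:6](C)=[O:2])=[C:4](C)[CH3:8]>>CC(C)C/[C:7](=[C:6](\C)[OH:2])[C:4](C)=[CH2:8]`. The step drawn here, read from left to right, is a [1,5] sigmatropic shift of hydrogen from a methyl group, cis to the carbonyl group, to the oxygen of an enone or enal, giving a dienol.

The reactant, `C[C:6](=[O:2])[C:7](CC(C)C)=[C:4](C)[CH3:8]`, is an open-chain ketone whose carbonyl group is conjugated with one carbon-carbon double bond. The carbonyl carbon C6 carries a methyl group, the double-bonded oxygen O2 and the link to C7. C7 carries an isobutyl group and is double-bonded to C4. C4 carries two methyl groups; one of them is C8, and H8 is one of the three hydrogens on C8. The atoms spanned by the shift run C8, C4, C7, C6, O2, with H8 at one end of that chain and O2, which bears no hydrogen, at the other. C4, C7 and C6 bear no hydrogen either.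

The product, `[CH2:8]=[C:4](C)/[C:7](CC(C)C)=[C:6](/C)[OH:2]`, is a conjugated dienol with its hydroxyl group on C6. O2 holds the former H8, and C6-O2 drops to a single bond. C7-C6 rises to a double bond, C4-C7 drops to a single bond, and C8-C4 rises to a double bond. C8 is now a methylene end with two hydrogens.

In this class one molecule passes through the saddle point; level, geometries and harmonic frequencies: B3LYP-D3(BJ)/def2-SVP; an ideal gas, 298.15 K, 1 atm; barriers count from the reactant at its lowest located minimum. From electronic to Gibbs free energy a barrier adds three changes: zero-point energy, thermal enthalpy, and entropy times minus the temperature. In free energy the barrier of this step reads 24.5 kcal/mol, in electronic energy 26.6 kcal/mol: they differ by the correction, -2.1 kcal/mol. -1.6 kcal/mol is the median correction over 225 of the class's steps, and -2.0 kcal/mol to -1.2 kcal/mol holds four in five of them; the step told here lies under that range. An estimate for a further step of the class: its electronic barrier with 1.6 kcal/mol taken off, give or take 0.4 kcal/mol; at least four counted steps in five bear that out. The rule's answer for this step is 25.0 kcal/mol, the calculated barrier 24.5 kcal/mol; they part by 0.5 kcal/mol: outside the margin.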